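`[cH:6]1[cH:8][n:2][n:9][cH:1][n:10]1.C[Se][CH:5]=[CH2:7]>>C[Se][C@H:5]1[C@@H:1]2[N:9]=[N:2][C@@H:8]([CH:6]=[N:10]2)[CH2:7]1`

`[cH:6]1[cH:8][n:2][n:9][cH:1][n:10]1.[CH2:7]=[CH2:5]>>[CH:6]1=[N:10][C@@H:1]2[N:9]=[N:2][C@H:8]1[CH2:7][CH2:5]2`

The pair shown is made of two reactions of a single class: each time, from left to right as drawn, a Diels-Alder reaction of an azine with an alkene or allene.

The methylseleno member and the hydrogen member have the same six-membered ring on the left-hand side: C1, C6 and C8 are its carbons, N2, N9 and N10 its nitrogens, with C1 and C8 across the ring from each other. Beside the ring stands an alkene, C5 double-bonded to C7, and C7 is a methylene end in both. The right-hand side of each reaction is one bicyclic molecule, in which C1 and C8 are bridgeheads joined by three two-atom bridges: N9 and N2, N10 and C6, C5 and C7. Two bonds form, C8-C7 and C1-C5. C7-C5 drops to a single bond. C8-N2, N9-C1, C6-C8 and C1-N10 are single bonds on the right-hand side, while N2-N9 and C6-N10 are double bonds there. No pair of atoms bonded on the left-hand side is left unbonded. The one group changed stands on C5: a methylseleno group, attached through selenium, in the methylseleno member, and a hydrogen in the hydrogen member. On the left-hand side this group is on the alkene carbon C5, an atom whose bonds change. On the right-hand side it is on the same atom, now bonded to C1 and C7.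

A difference of 1.0 kcal/mol or less is too close to call; above that, the lower reaction energy is the more negative or less positive one; the structures of reactants and products were optimised once, in the gas phase, and both media use them; only the medium changes; the reaction energies stay electronic and at B3LYP-D3(BJ)/def2-SVP; for both members the reaction energy is taken between the separate, relaxed molecules of the two sides, right-hand side less left-hand side.

In the gas phase the methylseleno member shows a reaction energy of -14.0 kcal/mol, the hydrogen member one of -18.0 kcal/mol: the hydrogen member is lower in reaction energy by 4.0 kcal/mol.

The methylseleno member has a reaction energy of -13.0 kcal/mol in a conductor-like polarizable continuum model of acetonitrile, the hydrogen member one of -17.3 kcal/mol; the two differ by 4.3 kcal/mol, with the hydrogen member the lower.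

On paper, the hydrogen member's reaction forwards and the methylseleno member's backwards add up to an exchange, whose energy is the hydrogen member's reaction energy less the methylseleno member's.

Putting the conductor-like model of acetonitrile in place of the gas phase shifts the methylseleno member's reaction energy by +1.0 kcal/mol and the hydrogen member's by +0.7 kcal/mol; the difference was -4.0 kcal/mol and becomes -4.3 kcal/mol: a change of 0.3 kcal/mol.

For 319 counted pairs from 277 reactions of the class, this change of medium shifts a reaction energy by 1.5 kcal/mol and the difference within a pair by 0.7 kcal/mol, median sizes; in eight pairs out of ten the difference changes by at most 1.3 kcal/mol; ranking is possible in the gas phase for 233 pairs: in the conductor-like model of acetonitrile the ranking comes out the same in 207, opposite in none, too close to call in 26; this pair was itself counted for the class.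

In the case of one more pair from this class, take the difference in the conductor-like model of acetonitrile to be its value in the gas phase: within 1.3 kcal/mol of that value eight times out of ten; in 207 of the 233 ranked pairs the lower member stays the same; one reaction energy alone shifts by 1.5 kcal/mol in the median, at least double the 0.7 kcal/mol of a difference; what is measured is the change of medium, not the error of the continuum model.

The rule, applied to this pair, misses by 0.3 kcal/mol, within the 1.3 kcal/mol allowed; the hydrogen member stays the lower member, in the gas phase and in the conductor-like model of acetonitrile.

How often such an estimate holds was counted on some computed cases of the class; for further cases it may hold less often.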